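Start with what sits on the reacting atoms in the two partners as drawn, `O=[C:4]=[CH:8]Cl` and `FC(F)(F)[CH:1]=[O:9]`. In the ketene, C4 carries a doubly bonded oxygen and is double-bonded to C8, and C8 carries one chlorine and one hydrogen. In the aldehyde, C1 carries the trifluoromethyl group and one hydrogen and is double-bonded to O9. The product `O=[C:4]1[O:9][C@@H:1](C(F)(F)F)[C@H:8]1Cl` has C4, C8, C1 and O9 joined in a ring of four atoms, with the chlorine and the trifluoromethyl group on neighbouring ring carbons. Two bonds form, C8-C1 and C4-O9. C8-C4 drops to a single bond, and so does C1-O9.

The saddle point and the minima on both sides of it were optimised at B3LYP-D3(BJ)/def2-SVP in gas phase. Every other level here is a single point on those structures. What does a chemist planning this ring closure get as a barrier, and how far does that number differ from level to level?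

Energies are given in electronic energy at B3LYP-D3(BJ)/def2-SVP in the gas phase, unless something else is named, and a barrier is counted from the separated molecules. The way from the two molecules to the ring carries a barrier of 12.4 kcal/mol in electronic energy above the separated molecules at B3LYP-D3(BJ)/def2-SVP in the gas phase. Swapping the basis set alone gives a barrier of 11.2 kcal/mol in electronic energy above the separated molecules at B3LYP-D3(BJ)/6-31G(d)//B3LYP-D3(BJ)/def2-SVP in the gas phase. Changing the functional and keeping the basis set of the geometry gives a barrier of 11.1 kcal/mol in electronic energy above the separated molecules at PBE0-D3(BJ)/def2-SVP//B3LYP-D3(BJ)/def2-SVP in the gas phase. Three levels remain, which share one other functional and differ in basis set. The first of them has a barrier of 14.5 kcal/mol in electronic energy above the separated molecules at M06-2X/6-31G(d)//B3LYP-D3(BJ)/def2-SVP in the gas phase. The second has a barrier of 16.8 kcal/mol in electronic energy above the separated molecules at M06-2X/6-311+G(d,p)//B3LYP-D3(BJ)/def2-SVP in the gas phase. The third has a barrier of 17.5 kcal/mol in electronic energy above the separated molecules at M06-2X/def2-TZVP//B3LYP-D3(BJ)/def2-SVP in the gas phase.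

What energy separates the finished ring from the starting pair? The level of the geometry gives a reaction energy of -40.6 kcal/mol in electronic energy between the separate, relaxed molecules of the two sides at B3LYP-D3(BJ)/def2-SVP in the gas phase. The swap of basis set alone gives a reaction energy of -41.6 kcal/mol in electronic energy between the separate, relaxed molecules of the two sides at B3LYP-D3(BJ)/6-31G(d)//B3LYP-D3(BJ)/def2-SVP in the gas phase. The change of functional on the basis set of the geometry gives a reaction energy of -48.7 kcal/mol in electronic energy between the separate, relaxed molecules of the two sides at PBE0-D3(BJ)/def2-SVP//B3LYP-D3(BJ)/def2-SVP in the gas phase. The remaining three levels come in the same order as before, starting with a reaction energy of -46.0 kcal/mol in electronic energy between the separate, relaxed molecules of the two sides at M06-2X/6-31G(d)//B3LYP-D3(BJ)/def2-SVP in the gas phase. Next stands a reaction energy of -40.2 kcal/mol in electronic energy between the separate, relaxed molecules of the two sides at M06-2X/6-311+G(d,p)//B3LYP-D3(BJ)/def2-SVP in the gas phase. The last of the three has a reaction energy of -39.3 kcal/mol in electronic energy between the separate, relaxed molecules of the two sides at M06-2X/def2-TZVP//B3LYP-D3(BJ)/def2-SVP in the gas phase.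

Now back to the barrier, with each level set against the one that produced the structures, in the same order. For the swap of basis set alone, in electronic energy in the gas phase, the change from B3LYP-D3(BJ)/def2-SVP to B3LYP-D3(BJ)/6-31G(d)//B3LYP-D3(BJ)/def2-SVP lowers the barrier, counted from the separated molecules, by 1.3 kcal/mol. For the change of functional, in electronic energy in the gas phase, the change from B3LYP-D3(BJ)/def2-SVP to PBE0-D3(BJ)/def2-SVP//B3LYP-D3(BJ)/def2-SVP lowers the barrier, counted from the separated molecules, by 1.3 kcal/mol. Turning to the three levels that share the other functional, in electronic energy in the gas phase, the change from B3LYP-D3(BJ)/def2-SVP to M06-2X/6-31G(d)//B3LYP-D3(BJ)/def2-SVP raises the barrier, counted from the separated molecules, by 2.1 kcal/mol. With the next basis set, in electronic energy in the gas phase, the change from B3LYP-D3(BJ)/def2-SVP to M06-2X/6-311+G(d,p)//B3LYP-D3(BJ)/def2-SVP raises the barrier, counted from the separated molecules, by 4.4 kcal/mol. And with the last one, in electronic energy in the gas phase, the change from B3LYP-D3(BJ)/def2-SVP to M06-2X/def2-TZVP//B3LYP-D3(BJ)/def2-SVP raises the barrier, counted from the separated molecules, by 5.1 kcal/mol.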